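What sits on the reacting atoms of `[H]/[N:8]=[C:1](\N(C)N)[NH:6][CH:3](OC)[CH3:7]`? C1 is the central carbon of a guanidine unit. It carries the imine nitrogen N8, the amino nitrogen N6 and a third nitrogen that bears a methyl group and an amino group. N6 is bonded to C3, and C3 holds a methoxy group and the methyl carbon C7. H7 is one of the hydrogens on C7.

Which bonds must change to give `[H]/[N:6]=[C:1](\N(C)N)[NH2:8]` and `CO[CH:3]=[CH2:7]`? C3-N6 breaks and C7-H7 breaks, while N8-H7 forms. C3-C7 rises to a double bond. In the drawing the double bond of the guanidine unit stands at N8 in the reactant and at N6 in the product. The atoms N8, C1, N6, C3, C7 and H7 make up a ring of six at the saddle point.

What would one expect from the structures alone? The forecaster reasoned that the methoxy group would stabilise positive charge on C3 as the bond to N6 stretches. It reasoned that only this charge separation would make the methyl hydrogen acidic enough to move, so that H7 should sit roughly between its two partners and lean toward carbon. The forecaster therefore expected a stretched bond from H7 to C7 and a somewhat longer distance from H7 to N8, and it thought the breaking bond would be slightly further along than the forming one. On the energy, the forecaster argued that trading a carbon-nitrogen single bond and an unactivated methyl carbon-hydrogen bond for a carbon-carbon double bond and a nitrogen-hydrogen bond should be thermally demanding. It expected the heteroatoms to ease the cost, though not dramatically.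

Where are the atoms at the saddle point? The calculation gives lengths of 1.36 Å for N8-H7 and 1.33 Å for C7-H7 and 2.11 Å for C3-N6 at the transition state. On the forming bond: the forecast of 1.36 Å for N8-H7 is exactly the calculated value and counts as a hit. On the breaking bond to hydrogen: the forecast of 1.32 Å for C7-H7 is 0.01 Å shorter than the calculated value and counts as a hit.

How far has each bond come? A word on the measures used: charges are IAO charges and bond orders are Wiberg bond orders in the IAO basis, at B3LYP-D3(BJ)/def2-SVP on the data set's geometries. For the hydrogen, C7-H7 has made 49% of its change in bond order at the transition state, and N8-H7 has made 45% of its change in bond order. On these two bonds: the blind forecast that C7-H7 would be further along than N8-H7 at the transition state does not hold: at the transition state, C7-H7 and N8-H7 are about equally far along. For the carbon-nitrogen bond, C3-N6 has made 61% of its change in bond order at the transition state. Within the guanidine unit the calculation finds a C1-N6 bond order of 1.39 and a C1-N8 bond order of 1.44.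

Does charge build up across the stretched bond? The calculation puts a charge of 0.20 e on C3 and a charge of -0.54 e on N6.

Which side does the saddle point look like? By the calculation, on average the three forming and breaking bonds stand at 52% of their change in bond order, and the saddle point is central.

How high is the climb? On the convention for the energies: barriers are counted from the reactant as the data set optimised it on its own; unless something else is named they are given in electronic energy, in the gas phase, at B3LYP-D3/TZVP. The energies are the RGD1 data set's own, at B3LYP-D3/TZVP; the set assigned the saddle point to this reaction with a trained classifier and reports no path followed from it at a DFT level; bond orders and charges are ours, at B3LYP-D3(BJ)/def2-SVP on the data set's geometries. The calculation gives a 53.7 kcal/mol barrier in electronic energy at B3LYP-D3/TZVP in the gas phase (above the reactant as the data set optimised it on its own). On the barrier: the blind forecast of 38.0 kcal/mol for the barrier in electronic energy at B3LYP-D3/TZVP in the gas phase (above the reactant as the data set optimised it on its own) lies 15.7 kcal/mol under the calculated value.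

How do the two sides compare? The calculation gives a reaction energy in electronic energy at B3LYP-D3/TZVP in the gas phase (between the molecules of the two sides, each as the data set optimised it on its own) that comes to 21.5 kcal/mol. For the way back it gives a 32.2 kcal/mol reverse barrier in electronic energy at B3LYP-D3/TZVP in the gas phase (above the separate products, each as the data set optimised it on its own).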